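`O=[C:4]=[CH:9]Br.FC(F)(F)[CH:8]=[O:2]>>O=[C:4]1[C@H:9](Br)[C@H:8](C(F)(F)F)[O:2]1`

`O=[C:4]=[CH:9]F.FC(F)(F)[CH:8]=[O:2]>>O=[C:4]1[C@@H:9](F)[C@@H:8](C(F)(F)F)[O:2]1`

Each of the two reactions drawn here, read from left to right, is a [2+2] cycloaddition of a ketene with a carbonyl compound to a beta-lactone.

The single change between the two reactions is the atom on C9: the bromo member carries bromine there, the fluoro member fluorine. The ketene is thus bromoketene in the bromo member and fluoroketene in the fluoro member; in each, C9 also bears one hydrogen and is doubly bonded to C4, and C4 is doubly bonded to an oxygen atom that takes no part in the new bonds. The carbonyl compound is the same in both reactions: trifluoroacetaldehyde, with a trifluoromethyl group and one hydrogen on C8 and a double bond between C8 and O2. Two bonds form in each member, C9-C8 and C4-O2. C9-C4 drops to a single bond, and C8-O2 drops to a single bond. The carbon bearing the halogen is therefore itself an atom that gains a bond, and C4, the other ketene carbon that gains one, stands next to it. Each product is a beta-lactone, with a ring of four atoms. Its ring runs through C4, C9, C8 and O2, with the halogen and one hydrogen on C9, and the trifluoromethyl group and one hydrogen on C8.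

The barriers are given in electronic energy, in the gas phase; two barriers that lie 1.0 kcal/mol or less apart count as too close to call; each structure is the one optimised at B3LYP-D3(BJ)/def2-SVP, whatever the level of its energy; either member's barrier starts from the separated molecules.

At M06-2X/def2-TZVP, the bromo member has a barrier of 17.9 kcal/mol and the fluoro member one of 13.0 kcal/mol; between the two lies a gap of 4.9 kcal/mol, the fluoro member being the lower.

The barriers at ωB97M-V/def2-TZVP are 16.7 kcal/mol for the bromo member and 11.7 kcal/mol for the fluoro member: the fluoro member has the lower barrier, by 5.0 kcal/mol.

From M06-2X/def2-TZVP to ωB97M-V/def2-TZVP the bromo member's barrier moves by -1.2 kcal/mol and the fluoro member's by -1.3 kcal/mol; taken as the fluoro member's barrier less the bromo member's, the gap is -4.9 kcal/mol at M06-2X/def2-TZVP and -5.0 kcal/mol at ωB97M-V/def2-TZVP, a move of 0.1 kcal/mol.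

Across 461 counted pairs of 357 reactions in this class, barriers move by 1.0 kcal/mol in the median, gaps by 0.2 kcal/mol, each taken without its sign; in eight of ten pairs the gap moves by 0.6 kcal/mol at most; among the 335 pairs with a called gap at M06-2X/def2-TZVP the order is the same at ωB97M-V/def2-TZVP for 322, the other way round for none and too close to call for 13; the count takes in this pair too.

If a further pair of this class is in question, the estimate of the gap at ωB97M-V/def2-TZVP is the gap at M06-2X/def2-TZVP, to within 0.6 kcal/mol in eight cases of ten; a barrier by itself moves by 1.0 kcal/mol in the median, at least twice as far as a gap (0.2 kcal/mol); the 0.6 kcal/mol comes from the spread of the gaps' moves and says nothing of the error of either level.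

This pair's own move of the gap, 0.1 kcal/mol, lies within the 0.6 kcal/mol that covers eight cases of ten; and the order stands: the lower barrier is the fluoro member's at M06-2X/def2-TZVP and at ωB97M-V/def2-TZVP.

How often such an estimate holds was counted on some computed cases of the class; for further cases it may hold less often.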